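The left side holds `CC[N+:8](=[CH2:1])[O-:2]`, with an ethyl group on N8, and `C[CH:9]=[S:6]`, with a methyl group and a hydrogen on C9; the right side holds `CC[N:8]1[CH2:1][S:6][C@H:9](C)[O:2]1`. As drawn, from left to right, this step is a 1,3-dipolar cycloaddition of a nitrone to a thiocarbonyl group. In the nitrone, C1 is a methylene end bearing two hydrogens, O2 bears no group and has a formal negative charge, and N8 has a formal positive charge. In the thiocarbonyl partner, S6 bears no group. Two bonds are new on the product side: C1-S6 joins the methylene carbon to sulfur, and O2-C9 joins the oxygen to the carbon that bears the methyl group. The double bond C1-N8 drops to a single bond, and the double bond S6-C9 drops to a single bond. The product is a ring of five atoms with no formal charge: N8, C1, S6, C9 and O2. In that ring C9 is a stereocentre, drawn as one configuration.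

A single level serves throughout, B3LYP-D3(BJ)/def2-SVP in the gas phase, for geometries and harmonic frequencies too; for both reaction energies the reactant side's energy is taken off the product side's: a difference between the separate, relaxed molecules of the two sides; in this class two molecules become one. This step's reaction energy is -30.9 kcal/mol in electronic energy and -27.0 kcal/mol with zero-point energy: a correction of +3.9 kcal/mol. Zero-point energy is what vibrations hold even at absolute zero; where two molecules join, part of their translation and rotation turns into new vibrations, which add to the product side's zero-point energy. Over all 22,029 computed steps in which two molecules become one, whatever their class, none larger than 28 non-hydrogen atoms, the correction has a median of +4.5 kcal/mol, and four in five lie between +3.4 kcal/mol and +5.6 kcal/mol; where no class is known, add 4.5 kcal/mol to the electronic reaction energy and keep a margin of 1.1 kcal/mol. That margin comes from the classes counted, most of them cycloadditions, and holds less often outside them. Counting this class alone, 40 steps give a median correction of +3.5 kcal/mol, four in five between +2.9 kcal/mol and +4.0 kcal/mol; this step lies inside that range. For a further step of the class: add 3.5 kcal/mol to its electronic reaction energy to obtain the one with zero-point energy; margin 0.6 kcal/mol (how far that range reaches from its median); the margins told here describe the correction's spread, not the reaction energy's accuracy. On this step the coarser rule gives -26.4 kcal/mol against -27.0 kcal/mol computed: 0.6 kcal/mol apart, inside the coarser rule's margin of 1.1 kcal/mol. By the class's rule the estimate is -30.9 kcal/mol plus 3.5 kcal/mol, or -27.4 kcal/mol: a gap of 0.4 kcal/mol to the computed -27.0 kcal/mol, inside that rule's margin of 0.6 kcal/mol; the nearer estimate is the class's.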